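`CC/[C:2](=[N:4]\C)[O:8][C:5](C)=O>>CC[C:2]([N:4](C)[C:5](C)=O)=[O:8]`

`C/[N:4]=[C:2](\c1ccc(C#N)cc1)[O:8][C:5](C)=O>>C[N:4]([C:2](c1ccc(C#N)cc1)=[O:8])[C:5](C)=O`

Taken from left to right as drawn, the one reaction is a Mumm rearrangement and so is the other.

The ethyl member and the 4-cyanophenyl member share the same working core, and that is what I read off the drawings. In both, the atoms to watch are C2, N4, O8 and C5, where C5 is the carbonyl carbon of an acetyl group and N4 carries a methyl group.

On the left-hand side of each reaction, C2 has a double bond to N4 and a single bond to O8, and the acetyl group hangs on O8 through C5. On the right-hand side, the acetyl group is on N4 through C5, and O8 is a carbonyl oxygen on C2. N4 there carries three carbons: its methyl carbon, C2 and C5.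

The right-hand side has the N4-C5 bond, which the left-hand side lacks, and the O8-C5 bond is gone. C2-O8 rises to a double bond, and C2-N4 drops to a single bond.

One group is changed, and it stands on C2, an atom whose bonds change, on both sides of each reaction. That places it one atom away from N4 and from O8. In the ethyl member it is an ethyl group, bonded to C2 through its methylene carbon. In the 4-cyanophenyl member it is a benzene ring, bonded to C2 through one ring carbon, with the cyano group three bonds round the ring from that carbon.

Lower means more negative or less positive, and a lower member is named only where the two differ by more than 1.0 kcal/mol; neither the level nor the medium changes: each number is a reaction energy at B3LYP-D3(BJ)/def2-SVP in the gas phase; reactants and products keep the structures optimised at B3LYP-D3(BJ)/def2-SVP, where their harmonic frequencies are computed as well; both reaction energies are defined alike: the difference between the reactant and the product, each at its lowest located minimum, with the left-hand side subtracted; each free energy is that of ideal gases at 1 atm and 298.15 K.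

In electronic energy, -20.3 kcal/mol is computed as the reaction energy of the ethyl member, -18.3 kcal/mol as that of the 4-cyanophenyl member: the ethyl member is lower in reaction energy by 2.0 kcal/mol.

The ethyl member's reaction energy in free energy amounts to -17.5 kcal/mol, the 4-cyanophenyl member's to -16.2 kcal/mol: a difference of 1.3 kcal/mol, and the ethyl member lies lower.

On paper, the 4-cyanophenyl member's reaction forwards and the ethyl member's backwards add up to an exchange, whose energy is the 4-cyanophenyl member's reaction energy less the ethyl member's.

The step from electronic energy to free energy changes the reaction energy of the ethyl member by +2.8 kcal/mol and that of the 4-cyanophenyl member by +2.1 kcal/mol; the difference was +2.0 kcal/mol and becomes +1.3 kcal/mol: a change of 0.7 kcal/mol.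

For this class the count runs over 136 pairs, which draw on 109 reactions: this change of the kind of energy shifts a reaction energy by 1.6 kcal/mol and the difference within a pair by 0.6 kcal/mol, median sizes; in eight pairs out of ten the difference changes by at most 1.0 kcal/mol; of 96 pairs with a lower member in electronic energy, that member is still the lower in free energy in 91, the other one in none, and the call is too close in 5; that count includes this pair.

If a further pair from the class is to be judged, estimate the difference in free energy by the one in electronic energy; eight times out of ten the two lie within 1.0 kcal/mol; the ranking is kept in 91 of 96 ranked pairs; single reaction energies are shifted at least twice as much, 1.6 kcal/mol against 0.6 kcal/mol in the median; agreement between the two settings is counted; the accuracy of the harmonic treatment is a separate matter.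

Held against that rule, this pair's difference changes by 0.7 kcal/mol, within the rule's 1.0 kcal/mol; in electronic energy as in free energy, the lower reaction energy belongs to the ethyl member.

How often such an estimate holds was counted on some computed cases of the class; for further cases it may hold less often.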